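Notes to self on this one. Groups on the reacting atoms in `c1ccc([CH:1]=[N+:8]=[N-:5])cc1.COC[CH:9]=[CH2:3]>>COC[C@@H:9]1[C@H:1](c2ccccc2)[N:8]=[N:5][CH2:3]1`: a phenyl ring and one hydrogen on C1, the diazo carbon; a methoxymethyl group and one hydrogen on C9, the inner alkene carbon; two hydrogens on C3, the methylene end of the alkene. The step drawn here, read from left to right, is a 1,3-dipolar cycloaddition of a diazo compound to an alkene. Left side, two molecules: phenyldiazomethane, whose chain C1, N8, N5 is drawn with double bonds, a formal plus on N8 and a formal minus on N5; and allyl methyl ether, whose alkene double bond is C9-C3. Right side, one molecule: a pyrazoline, a neutral five-membered ring holding two adjacent nitrogens, with no formal charges left. Two bonds form. C1-C9 forms, joining the diazo carbon to the substituted alkene carbon. N5-C3 forms, joining the terminal nitrogen to the methylene end. C1-N8 drops to a single bond. C9-C3 drops to a single bond. The ring runs C1, N8, N5, C3, C9 and closes back on C1, with its one double bond between the two nitrogens. The product is drawn with a defined configuration at C1 and at C9, the two ring carbons that each bear a substituent. One set of geometries, optimised at B3LYP-D3(BJ)/def2-SVP, serves both levels; each reaction energy is taken between the separate, relaxed molecules of the two sides; the energies are electronic, in the gas phase. From B3LYP/def2-SVP to B3LYP-D3(BJ)/def2-SVP this step's reaction energy goes from -22.5 kcal/mol to -32.0 kcal/mol, a shift of -9.5 kcal/mol. Within the class, over 719 counted steps, shifts run from -9.7 kcal/mol to -6.3 kcal/mol in eight cases of ten, with a median of -7.8 kcal/mol; among those counted, this step lies inside that span. As to a further step of the class, the estimate of the reaction energy at B3LYP-D3(BJ)/def2-SVP is the value at B3LYP/def2-SVP less 7.8 kcal/mol, give or take 1.9 kcal/mol (how far the span above reaches from its median); what the margin covers is the shift's spread among the counted steps, not the error of either level. For this step the rule yields -22.5 kcal/mol less 7.8 kcal/mol, that is -30.3 kcal/mol, where B3LYP-D3(BJ)/def2-SVP gives -32.0 kcal/mol, a gap of 1.7 kcal/mol, inside the margin.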